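Let me read the structure before anything else. The reactant is `C=[CH:6][C:2](C)(C)[O:1][OH:7]`. C2 is a carbon with four partners: two methyl groups, the vinyl carbon C6 and the oxygen O1. O1 is bonded to O7, and O7 carries H7. C6 is one end of a carbon-carbon double bond and has one hydrogen of its own.

Now the products. I get `C[C:2](C)=[O+:1][O-:7]` and `C=[CH2:6]`. I commit to the bookkeeping. C6-H7 forms. O7-H7 breaks. C2-C6 breaks. C2-O1 rises to a double bond, and the drawn product puts a formal plus on O1 and a formal minus on O7. The hydrogen lands on the very carbon that leaves C2.

What would one expect from the drawing alone? The forecaster reasoned that H7 has to reach C6 through a tight arrangement of the reacting atoms, so the barrier should be high. The forecaster argued that two ordinary bonds are traded for one new bond and a charge-separated fragment, so the transition state should be late. The forecaster pictured the bond from C2 to the vinyl carbon stretching first, with positive character on C2 expected to be supported by O1. It thought that H7 would swing over to C6 only afterwards. The forecaster concluded that the path would run in two stages through one saddle point.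

Now I walk the path. I need conventions. For the energies, what follows is electronic energy at B3LYP-D3(BJ)/def2-SVP in the gas phase wherever nothing else is named, with each barrier counted from the minimum at the reactant end of the path. For the electronic bookkeeping, the bond orders are of Wiberg's kind, in the IAO basis and the charges are IAO charges.

I start at the reactant end and look at three things: how close H7 stands to C6, whether O7 still has its hydrogen, and the length of the link from C2 to the vinyl group. In the calculation, 2% into the stretch of the path in which the bonds change, the electronic energy at B3LYP-D3(BJ)/def2-SVP in the gas phase stands at 11.4 kcal/mol above the minimum at the reactant end of the path; C6-H7 is 1.92 Å long (bond order 0.05), O7-H7 is 0.98 Å long (0.81), C2-C6 is 1.65 Å long (0.93).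

Next question: where does the top lie? Along the computed path, the transition state comes at 48% of the stretch of the path in which the bonds change. I look at the same three bonds there. 48% into the stretch of the path in which the bonds change, the electronic energy at B3LYP-D3(BJ)/def2-SVP in the gas phase stands at 55.5 kcal/mol above the minimum at the reactant end of the path; C6-H7 is 1.22 Å long (bond order 0.64), O7-H7 is 1.48 Å long (0.27), C2-C6 is 2.00 Å long (0.45). About the position of that saddle point, the blind forecast that the transition state would be late holds: judged by how far the bond changes have come, the transition state is late.

Do the bonds share the work at the top? I take the two bonds to H7. At the transition state, O7-H7 and C6-H7 are about equally far along. Then the oxygen-hydrogen bond against the carbon-carbon bond: at the transition state, O7-H7 is further along than C2-C6. I also want the midpoints of each change. C6-H7 is half changed at 40% of the stretch of the path in which the bonds change, and O7-H7 is half changed at 40% of that stretch. For the carbon-carbon bond, C2-C6 is half changed at 45% of that stretch. Concerning the sequence, the blind forecast that C2-C6 would change before C6-H7 along the path has the numbers leaning against it: they put C6-H7 ahead, though not by enough on every measure for a firm call. The forecast that the path would run in two stages does not hold: the path has a single stage.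

How high is the top? The path's own answer is a 55.5 kcal/mol barrier in electronic energy above the minimum at the reactant end of the path at B3LYP-D3(BJ)/def2-SVP in the gas phase. A second energy on the same geometry yields a 63.8 kcal/mol barrier in electronic energy above the minimum at the reactant end of the path at ωB97M-V/def2-TZVP//B3LYP-D3(BJ)/def2-SVP in the gas phase. On the height, the blind forecast of 47.0 kcal/mol for the barrier in electronic energy above the minimum at the reactant end of the path at B3LYP-D3(BJ)/def2-SVP in the gas phase lies 8.5 kcal/mol under the calculated value.

I finish at the product end. There I check whether the former H7 belongs to C6, how distant O7 is from it, and how wide the gap between C2 and C6 has become. 98% into the stretch of the path in which the bonds change, the electronic energy at B3LYP-D3(BJ)/def2-SVP in the gas phase stands at 42.7 kcal/mol above the minimum at the reactant end of the path; C6-H7 is 1.10 Å long (bond order 0.89), O7-H7 is 1.94 Å long (0.06), C2-C6 is 2.50 Å long (0.07).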